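`C[C:3]1=[C:6](c2cccnc2)[CH2:8][C:4](=O)[O:7][CH2:9]1>>C[C:3]([C:6](c1cccnc1)=[CH2:8])=[CH2:9].O=[C:4]=[O:7]`

`CC(=O)O[C:6]1=[C:3](C)[CH2:9][O:7][C:4](=O)[CH2:8]1>>CC(=O)O[C:6]([C:3](C)=[CH2:9])=[CH2:8].O=[C:4]=[O:7]`

The two reactions drawn here belong to one class: read from left to right, each is a retro-hetero-Diels-Alder loss of carbon dioxide from a 3,6-dihydro-2-pyranone to a diene.

The 3-pyridyl member and the acetoxy member start from the same six-membered ring, a cyclic ester with one ring oxygen and one ring double bond. In either reactant the ring runs C3, C6, C8, C4, O7, C9 and back to C3; C4 is the carbonyl carbon, O7 the ring oxygen, C8 and C9 are methylene carbons, and C3 carries a methyl group. Two bonds break, C8-C4 and C9-O7, and no bond forms between atoms that start apart. C8-C6 rises to a double bond, C3-C9 rises to a double bond, and O7-C4 rises to a double bond, while C6-C3 drops to a single bond. The changed group stands on C6. In the 3-pyridyl member, C6 carries a pyridine ring joined through its ring carbon at position three; in the acetoxy member, C6 carries an acetoxy group joined through its single-bonded oxygen. C6 keeps all its bonds as drawn, with two of them changing order, and it is bonded directly to C8, an atom at a breaking bond. The products are carbon dioxide, made of C4, O7 and the carbonyl oxygen, and an open-chain diene with methylene ends C8 and C9, which still carries the methyl group on C3 and the changed group on C6.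

All barriers here are electronic energies in the gas phase; either member's barrier starts from the reactant at its lowest located minimum; which barrier is the lower is said only for gaps over 1.0 kcal/mol; the geometries come from B3LYP-D3(BJ)/def2-SVP for both levels. At B3LYP-D3(BJ)/def2-SVP the barrier is 38.2 kcal/mol for the 3-pyridyl member and 39.4 kcal/mol for the acetoxy member; the 3-pyridyl member's is the lower by 1.2 kcal/mol. The barriers at B3LYP-D3(BJ)/def2-TZVP are 35.4 kcal/mol for the 3-pyridyl member and 36.3 kcal/mol for the acetoxy member: 0.9 kcal/mol apart, and so too close to call. With the change of level the 3-pyridyl member's barrier moves by -2.8 kcal/mol and the acetoxy member's by -3.1 kcal/mol: the gap (the acetoxy member's barrier less the 3-pyridyl member's) goes from +1.2 kcal/mol to +0.9 kcal/mol and so moves by 0.3 kcal/mol. Across 387 counted pairs of 306 reactions in this class, the same change of level moves a barrier by 3.0 kcal/mol in the median and a pair's gap by 0.4 kcal/mol, sizes without sign; eight of ten gaps move by 0.8 kcal/mol or less; of the 267 pairs whose gap is called at B3LYP-D3(BJ)/def2-SVP, the order is kept at B3LYP-D3(BJ)/def2-TZVP by 244, turned round by none and too close to call for 23; the count holds this pair too. As for a further pair of this class, carry the gap over from B3LYP-D3(BJ)/def2-SVP to B3LYP-D3(BJ)/def2-TZVP unchanged and allow 0.8 kcal/mol, which covers eight cases of ten; a barrier by itself moves by 3.0 kcal/mol in the median, at least twice as far as a gap (0.4 kcal/mol); these numbers leave aside how near either level comes to the truth. For this pair the gap's move is 0.3 kcal/mol: within the 0.8 kcal/mol of eight in ten; and the order that is called at B3LYP-D3(BJ)/def2-SVP cannot be called at B3LYP-D3(BJ)/def2-TZVP.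

How often such an estimate holds was counted on some computed cases of the class; for further cases it may hold less often.

B3LYP-D3(BJ)/def2-TZVP puts the barriers too low: on the same geometries ωB97M-V/def2-TZVP gives 44.2 kcal/mol for the 3-pyridyl member and 44.5 kcal/mol for the acetoxy member.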